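Which bonds change in `CC(C)(CN)[CH2:8][CH:9]=O>>CC(C)(CN)[CH:8]=[C:9]=O.[H][H]`, and how high is the barrier of this step?

H8-H9 has to form, and C8-H8 and C9-H9 have to break. C8-C9 rises to a double bond in the same step. A class means here the same pattern of bonds that form, break or change their order, between the same elements; its members are steps of two public data sets, computed anew.

Take the reactant atom by atom. It is an open-chain aldehyde with a primary amine at the other end of the chain. C9 is the carbonyl carbon: it carries the oxygen by a double bond, the hydrogen H9, and a single bond to C8. C8 is a methylene carbon: it carries H8, one further hydrogen, and a single bond to a quaternary carbon. That quaternary carbon bears two methyl groups and an aminomethyl group, whose nitrogen carries two hydrogens. Neither the methyl groups nor the aminomethyl group takes part in a bond that changes, and the carbon-oxygen bond is drawn double on both sides of the arrow.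

The two hydrogens that leave stand on bonded carbons, H8 on C8 and H9 on C9, and no other molecule enters the step: one molecule gives two. At the saddle point the reacting atoms C8, C9, H9 and H8 form a ring of four atoms.

What is new on the product side is a ketene and a molecule of dihydrogen. In the ketene C9 bears no hydrogen, and it holds the oxygen and C8 by double bonds, while C8 keeps one hydrogen and its bond to the quaternary carbon. H8 and H9 are now bonded to each other in the dihydrogen molecule.

Both barriers are electronic energies in the gas phase, counted from the minimum at the reactant end of the path, on geometries from B3LYP-D3(BJ)/def2-SVP. Between M06-2X/def2-TZVP and ωB97M-V/def2-TZVP this step's barrier moves by -0.6 kcal/mol: from 87.3 kcal/mol to 86.7 kcal/mol. Of its class 89 steps are computed alike: for them that move has a median of -0.5 kcal/mol, and eight of ten lie between -2.1 kcal/mol and +0.2 kcal/mol: this step lies inside that span. A small median move, -0.5 kcal/mol: what counts on a next step of this class computed alike is the allowance, 1.6 kcal/mol around the barrier at M06-2X/def2-TZVP with the median added: it held in eight of ten or more of these steps. On this step itself 87.3 kcal/mol with the median added gives 86.8 kcal/mol, 0.1 kcal/mol from the 86.7 kcal/mol at ωB97M-V/def2-TZVP: within that allowance; without the median added the miss is 0.6 kcal/mol; this step is itself among the 89 steps counted.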